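Which bonds change in `COC(=O)C[C:8]#[C:5][C:2](C)(C)[O:1][S:6]C>>COC(=O)C[C:8](=[C:5]=[C:2](C)C)[S@:6](C)=[O:1]`, and what barrier does the calculation give for this step?

C2 bears two methyl groups and O1, C5 stands next to it in a triple bond to C8, C8 bears a methylene group that leads on to the ester group, and S6 bears a methyl group and O1. As drawn, from left to right, this step is a [2,3]-sigmatropic rearrangement of a propargylic sulfenate to an allenyl sulfoxide. In the reactant, S6 is joined to the carbon chain through O1 alone, and C8 has no bond to sulfur. The new bond is C8-S6, and C2-O1 breaks. The triple bond C8-C5 drops to a double bond, C5-C2 rises to a double bond, and O1-S6 rises to a double bond. In the product, C5 stands between two double bonds, and S6 bears O1, its methyl group and C8 and is drawn as a stereocentre. At the saddle point the reacting atoms C8, C5, C2, O1 and S6 form a ring of five atoms.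

Both barriers are electronic energies in the gas phase, counted from the reactant at its lowest located minimum, on geometries from B3LYP-D3(BJ)/def2-SVP. 19.1 kcal/mol at B3LYP-D3(BJ)/def2-SVP, 13.2 kcal/mol at B3LYP-D3(BJ)/def2-TZVP: this step's barrier moves by -5.9 kcal/mol between the two. The median move among 138 steps of its class computed alike is -5.2 kcal/mol; eight of ten of those steps lie between -6.1 kcal/mol and -4.3 kcal/mol: this step lies inside that span. The B3LYP-D3(BJ)/def2-TZVP barrier of a next step computed alike is estimated from its B3LYP-D3(BJ)/def2-SVP barrier by adding the class's median, and 0.9 kcal/mol is the allowance: of the steps counted, eight of ten or more bear that out. Left as they are, this step's two barriers are 5.9 kcal/mol apart; the median puts the sum at 13.9 kcal/mol, a distance of 0.7 kcal/mol: within the allowance. This step is not among the 138 steps counted.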